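`CC[C:10](=[C:8]=[O:2])[C:3](C)=[O:6].C[C:4]#[CH:5]>>CC[c:10]1[c:8](=[O:2])[cH:5][c:4](C)[o:6][c:3]1C`

`CC[C:10](=[C:8]=[O:2])[C:3](C)=[O:6].CO[C:4]#[CH:5]>>CC[c:10]1[c:8](=[O:2])[cH:5][c:4](OC)[o:6][c:3]1C`

One class holds both reactions shown: taken from left to right as drawn, either one is a [4+2] cycloaddition of an alpha-oxoketene with an alkyne to a 4H-pyran-4-one.

One group separates the two reactions: C4 of the alkyne carries a methyl group in the methyl member and a methoxy group, attached through its oxygen atom, in the methoxy member. The left-hand side of each reaction holds two molecules, the alpha-oxoketene and the alkyne. In the alpha-oxoketene, C10 is doubly bonded to the ketene carbon C8, which is doubly bonded to O2, and C10 also bears the carbonyl carbon C3 with its oxygen O6. The alkyne has a triple bond between C4 and the terminal carbon C5. The right-hand side of each reaction is one molecule, built on a six-membered ring with one oxygen atom in it. That ring runs O6, C3, C10, C8, C5, C4 and back to O6. Two bonds are new on the right-hand side: O6-C4 forms and C8-C5 forms, and no link between atoms is lost. O6-C3 drops to a single bond, C10-C8 drops to a single bond, and C3-C10 rises to a double bond. C4-C5, triple on the left-hand side, is double on the right-hand side. The changed group stands directly on C4 on each side: on an alkyne carbon on the left-hand side, and on a ring carbon bonded to O6 and C5 on the right-hand side.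

Neither the kind of energy nor the level changes: each number is an electronic reaction energy at B3LYP-D3(BJ)/def2-SVP; two reaction energies within 1.0 kcal/mol of each other are too close to call; otherwise the more negative one is named as the lower; either member's reaction energy is a difference between the separate, relaxed molecules of the two sides: right-hand side less left-hand side; reactants and products keep their gas-phase structures, and the solvent model is applied to these in a single-point calculation.

For the reaction energy in the gas phase the calculation returns -64.9 kcal/mol for the methyl member and -77.2 kcal/mol for the methoxy member; the difference comes to 12.3 kcal/mol, and the lower value belongs to the methoxy member.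

Taken in a conductor-like polarizable continuum model of acetonitrile, the reaction energy is -64.2 kcal/mol in the methyl member's case and -76.7 kcal/mol in the methoxy member's; the difference comes to 12.5 kcal/mol, and the lower value belongs to the methoxy member.

On paper, the methoxy member's reaction forwards and the methyl member's backwards add up to an exchange, whose energy is the methoxy member's reaction energy less the methyl member's.

From the gas phase to the conductor-like model of acetonitrile, +0.7 kcal/mol is the shift of the methyl member's reaction energy and +0.5 kcal/mol that of the methoxy member's; with its sign, the difference is -12.3 kcal/mol before and -12.5 kcal/mol after the change, 0.2 kcal/mol apart.

For this class the count runs over 333 pairs, which draw on 229 reactions: by size, reaction energies shift by 0.9 kcal/mol in the median and differences change by 0.4 kcal/mol; eight in ten differences change by no more than 1.1 kcal/mol; a lower member is named in the gas phase in 217 pairs; in the conductor-like model of acetonitrile that member stays lower in 196, gives way in 1, and the call is too close in 20; that count includes this pair.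

Given a further pair from this class, the difference in the gas phase is kept as the estimate in the conductor-like model of acetonitrile, with 1.1 kcal/mol either way covering eight cases out of ten; the lower member stays the lower in 196 of 217 pairs that can be ranked; single reaction energies are shifted at least twice as much, 0.9 kcal/mol against 0.4 kcal/mol in the median; the 1.1 kcal/mol reflects how the differences scatter, not how accurate the continuum model is.

For this pair the rule is off by 0.2 kcal/mol, a miss within the 1.1 kcal/mol that covers eight pairs in ten; the ranking is the same both times: the methoxy member lies lower in the gas phase and in the conductor-like model of acetonitrile.

How often such an estimate holds was counted on some computed cases of the class; for further cases it may hold less often.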